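Read the two partners as drawn. In the diene `CS(=O)(=O)[C:1]([CH:4]=[CH2:3])=[CH2:2]` a methylsulfonyl group sits on C1, an inner carbon, and the chain ends at the methylene carbons C2 and C3. In the alkene `O=[N+]([O-])[CH:5]=[CH2:9]` the nitro group sits on C5, and C9 is a bare methylene end.

Which bonds must change? C3-C5 forms and C2-C9 forms, so a ring closes. C3-C4, C1-C2 and C5-C9 each drop to a single bond, while C4-C1 rises to a double bond. The product `CS(=O)(=O)C1=CC[C@H]([N+](=O)[O-])CC1` keeps the sulfonyl group on the ring alkene and carries the nitro group on a saturated carbon. At the saddle point the reacting atoms make a ring of six, in the exo shape.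

How high would one set the climb from the structures alone? The forecaster reasoned that the sulfonyl group should take some reactivity from the diene. It thought that the nitro alkene would still be a very reactive partner, so it expected an ordinary cycloaddition barrier. For the reaction energy the forecaster argued that two pi bonds would be traded for two sigma bonds, which should release much energy.

A convention comes before any number: unless something else is named, an energy here is an electronic energy at ωB97M-V/def2-TZVP on geometries from B3LYP-D3(BJ)/def2-SVP in the gas phase, and a barrier is counted from the separated molecules. For the bare climb the calculation gives a 13.0 kcal/mol barrier in electronic energy above the separated molecules at ωB97M-V/def2-TZVP//B3LYP-D3(BJ)/def2-SVP in the gas phase. The blind forecast of 22.0 kcal/mol for the barrier in electronic energy above the separated molecules at ωB97M-V/def2-TZVP//B3LYP-D3(BJ)/def2-SVP in the gas phase lies 9.0 kcal/mol over the calculated value. On the energy of the whole step, the blind forecast of -40.0 kcal/mol for the reaction energy in electronic energy between the separate, relaxed molecules of the two sides at ωB97M-V/def2-TZVP//B3LYP-D3(BJ)/def2-SVP in the gas phase lies 14.3 kcal/mol over the calculated value.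

What does the same saddle point give in other kinds of energy? Adding the vibrational ground level yields a 14.7 kcal/mol barrier in electronic energy with zero-point energy above the separated molecules at ωB97M-V/def2-TZVP//B3LYP-D3(BJ)/def2-SVP in the gas phase. The thermal terms then lead to a 14.0 kcal/mol barrier in enthalpy above the separated molecules at ωB97M-V/def2-TZVP//B3LYP-D3(BJ)/def2-SVP in the gas phase. Next comes a 27.5 kcal/mol barrier in free energy (harmonic, 1 atm) above the separated molecules at ωB97M-V/def2-TZVP//B3LYP-D3(BJ)/def2-SVP in the gas phase. Treating the soft vibrations differently, one finds a 28.4 kcal/mol barrier in free energy (low modes after Grimme, 1 atm) above the separated molecules at ωB97M-V/def2-TZVP//B3LYP-D3(BJ)/def2-SVP in the gas phase.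

Which standard state is meant? For dissolved species a free energy is referred to a fixed molar concentration of each species, where a gas is referred to a fixed pressure. With that reference the harmonic value is a 25.6 kcal/mol barrier in free energy (harmonic, 1 M) above the separated molecules at ωB97M-V/def2-TZVP//B3LYP-D3(BJ)/def2-SVP in the gas phase.

What do other levels make of the same geometries? Here with the saddle point and the minima on both sides kept as optimised at B3LYP-D3(BJ)/def2-SVP, the barrier in electronic energy above the separated molecules in the gas phase comes to 5.9 kcal/mol at B3LYP-D3(BJ)/def2-SVP, 5.6 kcal/mol at B3LYP-D3(BJ)/6-31G(d), 4.1 kcal/mol at PBE0-D3(BJ)/def2-SVP, 12.1 kcal/mol at ωB97X-D/6-311+G(d,p) and 13.0 kcal/mol at ωB97M-V/def2-TZVP. Among the shifts, set against B3LYP-D3(BJ)/def2-SVP, PBE0-D3(BJ)/def2-SVP//B3LYP-D3(BJ)/def2-SVP lowers the barrier, counted from the separated molecules, by 1.8 kcal/mol, both in electronic energy in the gas phase. Finally, set against B3LYP-D3(BJ)/def2-SVP, ωB97X-D/6-311+G(d,p)//B3LYP-D3(BJ)/def2-SVP raises the barrier, counted from the separated molecules, by 6.1 kcal/mol, both in electronic energy in the gas phase.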